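Look at the bonds in `CC[N:1]=[N+:6]=[N-:9].COCC[C:4]#[CH:7]>>CC[n:1]1[n:6][n:9][c:4](CCOC)[cH:7]1`: which have to be made, and which broken? N1-C7 and N9-C4 are the two that form. Nothing on the drawing breaks outright, and C7-C4 and N6-N9 stay in place as ring bonds of the product. As drawn, from left to right, this step is a 1,3-dipolar cycloaddition of an azide to an alkyne.

Now read the two partners. On the left, N1 carries the ethyl group and N9 is the open end of the chain of three nitrogens. On the right, C7 carries the hydrogen and C4 carries the methoxyethyl chain. Once joined, N1, N6, N9, C4 and C7 make a ring of five atoms.

What do you want to know about this step? How high is the barrier? How far does that number differ when you keep the structures and change the level of theory? And what is the energy of the whole reaction?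

Where do the structures come from? The saddle point and the minima on both sides were optimised at B3LYP-D3(BJ)/def2-SVP. Every other level you meet today is a single point on those geometries. One convention for all that comes: unless the sentence names something else, read every energy as electronic energy at B3LYP-D3(BJ)/def2-SVP in the gas phase and every barrier as measured from the separated molecules.

Let us take the shifts before the barriers themselves. Start with the level that keeps the basis set of the geometry. In electronic energy in the gas phase, the change from B3LYP-D3(BJ)/def2-SVP to ωB97X-D/def2-SVP//B3LYP-D3(BJ)/def2-SVP raises the barrier, counted from the separated molecules, by 3.8 kcal/mol. Next, keep that functional and change the basis set. In electronic energy in the gas phase, the change from B3LYP-D3(BJ)/def2-SVP to ωB97X-D/6-311+G(d,p)//B3LYP-D3(BJ)/def2-SVP raises the barrier, counted from the separated molecules, by 5.6 kcal/mol. Then keep that basis set and change the functional. In electronic energy in the gas phase, the change from B3LYP-D3(BJ)/def2-SVP to M06-2X/6-311+G(d,p)//B3LYP-D3(BJ)/def2-SVP raises the barrier, counted from the separated molecules, by 5.7 kcal/mol. What of the remaining level, which has a basis set of its own? In electronic energy in the gas phase, the change from B3LYP-D3(BJ)/def2-SVP to ωB97M-V/def2-TZVP//B3LYP-D3(BJ)/def2-SVP raises the barrier, counted from the separated molecules, by 6.0 kcal/mol.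

So what are the barriers themselves, in the same order? The calculation starts from a 16.0 kcal/mol barrier at B3LYP-D3(BJ)/def2-SVP in the gas phase, in electronic energy, above the separated molecules. The next entry in your notes is a 19.8 kcal/mol barrier at ωB97X-D/def2-SVP//B3LYP-D3(BJ)/def2-SVP in the gas phase, in electronic energy, above the separated molecules. Then you write down a 21.6 kcal/mol barrier at ωB97X-D/6-311+G(d,p)//B3LYP-D3(BJ)/def2-SVP in the gas phase, in electronic energy, above the separated molecules. After that comes a 21.7 kcal/mol barrier at M06-2X/6-311+G(d,p)//B3LYP-D3(BJ)/def2-SVP in the gas phase, in electronic energy, above the separated molecules. The row closes with a 22.0 kcal/mol barrier at ωB97M-V/def2-TZVP//B3LYP-D3(BJ)/def2-SVP in the gas phase, in electronic energy, above the separated molecules.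

Now the other end of the path: what separates the two reactants from `CCn1cc(CCOC)nn1`? The geometry's own level yields a -76.6 kcal/mol reaction energy at B3LYP-D3(BJ)/def2-SVP in the gas phase, in electronic energy, between the separate, relaxed molecules of the two sides. Beside it you write a -83.5 kcal/mol reaction energy at ωB97X-D/def2-SVP//B3LYP-D3(BJ)/def2-SVP in the gas phase, in electronic energy, between the separate, relaxed molecules of the two sides. The next line holds a -77.1 kcal/mol reaction energy at ωB97X-D/6-311+G(d,p)//B3LYP-D3(BJ)/def2-SVP in the gas phase, in electronic energy, between the separate, relaxed molecules of the two sides. Then you have a -75.4 kcal/mol reaction energy at M06-2X/6-311+G(d,p)//B3LYP-D3(BJ)/def2-SVP in the gas phase, in electronic energy, between the separate, relaxed molecules of the two sides. The final line reads as a -76.1 kcal/mol reaction energy at ωB97M-V/def2-TZVP//B3LYP-D3(BJ)/def2-SVP in the gas phase, in electronic energy, between the separate, relaxed molecules of the two sides.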